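On seeing the two structures, the forecaster thought of a cycloaddition in which a three-atom unit adds across a triple bond. The drawn reaction is `C[C:6]#[N+:1][CH2-:9].C[C:4]#[C:8]Br>>C[C:6]1=[N:1][CH2:9][C:8](Br)=[C:4]1C`. As to the names used below, partner A is `[CH2-:9][N+:1]#[C:6]C`, which bears N1, C6 and C9, and partner B is `C[C:4]#[C:8]Br`, which bears C4 and C8. In the product the atoms C6, N1, C9, C8 and C4 lie in a five-membered ring. Two new bonds are needed for that: C6-C4 forms, and C9-C8 forms. The bromine stands on C8 and a methyl group on C4; C6 carries a methyl group as well, and C9 is the methylene end that is drawn with the negative formal charge.

The forecaster reasoned that the methylene terminus C9 would carry the greater part of the negative charge of its molecule and the largest frontier-orbital coefficient, though it was probably mistaken about the coefficient, since the HOMO of such a nitrile ylide is usually largest on the nitrile carbon, C6. It reasoned that bromine would make C8 the more electrophilic end of the alkyne, and that the methyl group on C4 would push electron density toward C8. The leading interaction was therefore expected to be C9 attacking C8. From this the forecaster inferred that C9-C8 would be the shorter of the two forming bonds at the transition state, and that C6-C4 would be the longer one. On the energy, the forecaster argued that a very reactive ylide should need only a small intrinsic electronic barrier, and that the cost in free energy would come mainly from bringing two molecules together and freezing their translations and rotations. The forecaster judged that long forming bonds and a strongly exergonic reaction should place the transition state early on the coordinate.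

Geometry comes before energy. The optimised saddle point carries a single imaginary frequency of 315i cm-1, and it shows C6-C4 measuring 2.55 Å at the transition state. On this distance, the forecast of 2.55 Å for C6-C4 came out exactly right, which counts as a hit. The other contact, between the methylene carbon and the bromine-bearing carbon, appears as C9-C8 measuring 2.49 Å. The forecast of 2.25 Å for C9-C8 came out 0.24 Å too short. For scale, the closed ring has C6-C4 measuring 1.49 Å at the product end of the path and C9-C8 measuring 1.50 Å.

How far have the bonds come at this geometry? A convention is needed here: bond orders are Wiberg bond orders in the IAO basis and charges are IAO charges, at B3LYP-D3(BJ)/def2-SVP. In the computed bond orders, the bond order of C6-C4 at the transition state, 0.17, and that of C9-C8, 0.19, are about the same. Expressed as progress, the two forming bonds have made 17% of their change in bond order on average at the transition state. The triple bond of partner B is found as C4-C8 with a bond order of 2.59. Concerning the place of the saddle point on the coordinate, the blind forecast that the transition state would be early holds: the saddle point is early.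

The charge that passes between the two molecules can be stated as well: partner A has given up 0.14 e of charge at the transition state.

Energies are the remaining question, and their convention is this: what follows is free energy (low modes after Grimme, 1 M) at ωB97M-V/def2-TZVP on geometries from B3LYP-D3(BJ)/def2-SVP in the gas phase wherever nothing else is named, with each barrier counted from the separated molecules. The ring closure is accompanied by a reaction energy of -86.9 kcal/mol in free energy (low modes after Grimme, 1 M) between the separate, relaxed molecules of the two sides at ωB97M-V/def2-TZVP//B3LYP-D3(BJ)/def2-SVP in the gas phase. A decomposition of the electronic barrier is available, in which the 8.0 kcal/mol of electronic energy to distort partner A, the 9.0 kcal/mol of electronic energy to distort partner B and the electronic interaction energy of -10.5 kcal/mol between them add up to the barrier of 6.5 kcal/mol in electronic energy above the separated molecules at B3LYP-D3(BJ)/def2-SVP in the gas phase. For the activation itself the calculation yields a barrier of 19.0 kcal/mol in free energy (low modes after Grimme, 1 M) above the separated molecules at ωB97M-V/def2-TZVP//B3LYP-D3(BJ)/def2-SVP in the gas phase. With respect to that quantity, the blind forecast of 19.0 kcal/mol for the barrier in free energy (low modes after Grimme, 1 M) above the separated molecules at ωB97M-V/def2-TZVP//B3LYP-D3(BJ)/def2-SVP in the gas phase came out exactly right, which counts as a hit.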